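A: Start with the drawing: `CC[C:5]#[N+:4][CH-:7][C:2](C)=[C:8](C)[CH3:10]>>CC/[CH:5]=[N:4]/[CH:7]=[C:2](/C)[C:8](C)=[CH2:10]`. C5 is the nitrile carbon; it carries an ethyl group and stands next to the positively charged N4.

B: And the other end of the chain?

A: H10 sits on C10, a methyl carbon on C8. C8 bears a second methyl group and is double-bonded to C2. C2 has a methyl group of its own and is joined to C7, the carbon with the negative charge.

B: Which bonds must change?

A: H10-C5 forms and H10-C10 breaks. C10-C8 rises to a double bond, C2-C7 rises to a double bond, C8-C2 drops to a single bond, and N4-C5 drops from a triple to a double bond. The step drawn here, read from left to right, is a [1,6] shift of hydrogen from a methyl group, cis to the dipole on the far carbon of the vinyl group, to the nitrile carbon of a C-vinyl nitrile ylide, giving a 2-azatriene.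

B: Where do the geometries come from?

A: The saddle point and the minima on both sides were optimised at B3LYP-D3(BJ)/def2-SVP. Every other level here is a single point on those geometries.

B: Then the questions are these. How high is the barrier at the geometry's own level, what is the reaction energy, and how far do the two numbers differ from level to level?

A: Unless something else is named, barriers are counted from the reactant at its lowest located minimum and given in electronic energy, in the gas phase, at B3LYP-D3(BJ)/def2-SVP. For this step the calculation gives a 12.2 kcal/mol barrier at B3LYP-D3(BJ)/def2-SVP in the gas phase, in electronic energy, above the reactant at its lowest located minimum. Between the two ends stands a reaction energy of -24.1 kcal/mol at B3LYP-D3(BJ)/def2-SVP in the gas phase, in electronic energy, between the reactant and the product, each at its lowest located minimum.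

B: Take the other basis set next: B3LYP-D3(BJ)/6-31G(d).

A: That single point yields a 12.1 kcal/mol barrier at B3LYP-D3(BJ)/6-31G(d)//B3LYP-D3(BJ)/def2-SVP in the gas phase, in electronic energy, above the reactant at its lowest located minimum. For the two ends it has a reaction energy of -25.5 kcal/mol at B3LYP-D3(BJ)/6-31G(d)//B3LYP-D3(BJ)/def2-SVP in the gas phase, in electronic energy, between the reactant and the product, each at its lowest located minimum. Going from B3LYP-D3(BJ)/def2-SVP to B3LYP-D3(BJ)/6-31G(d)//B3LYP-D3(BJ)/def2-SVP, in electronic energy in the gas phase, moves the barrier, counted from the reactant at its lowest located minimum, by 0.1 kcal/mol: the two values count as about the same.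

B: Now B3LYP/def2-SVP.

A: The step then comes with a 14.0 kcal/mol barrier at B3LYP/def2-SVP//B3LYP-D3(BJ)/def2-SVP in the gas phase, in electronic energy, above the reactant at its lowest located minimum. Its two ends are separated by a reaction energy of -22.9 kcal/mol at B3LYP/def2-SVP//B3LYP-D3(BJ)/def2-SVP in the gas phase, in electronic energy, between the reactant and the product, each at its lowest located minimum. Going from B3LYP-D3(BJ)/def2-SVP to B3LYP/def2-SVP//B3LYP-D3(BJ)/def2-SVP, in electronic energy in the gas phase, raises the barrier, counted from the reactant at its lowest located minimum, by 1.8 kcal/mol.

B: And B3LYP/6-31G(d)?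

A: This single point has a 14.0 kcal/mol barrier at B3LYP/6-31G(d)//B3LYP-D3(BJ)/def2-SVP in the gas phase, in electronic energy, above the reactant at its lowest located minimum. The ends stand at a reaction energy of -24.3 kcal/mol at B3LYP/6-31G(d)//B3LYP-D3(BJ)/def2-SVP in the gas phase, in electronic energy, between the reactant and the product, each at its lowest located minimum. Going from B3LYP-D3(BJ)/def2-SVP to B3LYP/6-31G(d)//B3LYP-D3(BJ)/def2-SVP, in electronic energy in the gas phase, raises the barrier, counted from the reactant at its lowest located minimum, by 1.8 kcal/mol.

B: On to another functional, M06-2X/6-31G(d).

A: The same structures yield a 14.1 kcal/mol barrier at M06-2X/6-31G(d)//B3LYP-D3(BJ)/def2-SVP in the gas phase, in electronic energy, above the reactant at its lowest located minimum. For the ends there is a reaction energy of -28.0 kcal/mol at M06-2X/6-31G(d)//B3LYP-D3(BJ)/def2-SVP in the gas phase, in electronic energy, between the reactant and the product, each at its lowest located minimum. Going from B3LYP-D3(BJ)/def2-SVP to M06-2X/6-31G(d)//B3LYP-D3(BJ)/def2-SVP, in electronic energy in the gas phase, raises the barrier, counted from the reactant at its lowest located minimum, by 1.9 kcal/mol.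

B: That leaves ωB97M-V/def2-TZVP.

A: The saddle point there lies at a 14.8 kcal/mol barrier at ωB97M-V/def2-TZVP//B3LYP-D3(BJ)/def2-SVP in the gas phase, in electronic energy, above the reactant at its lowest located minimum. The ends come with a reaction energy of -28.1 kcal/mol at ωB97M-V/def2-TZVP//B3LYP-D3(BJ)/def2-SVP in the gas phase, in electronic energy, between the reactant and the product, each at its lowest located minimum. Going from B3LYP-D3(BJ)/def2-SVP to ωB97M-V/def2-TZVP//B3LYP-D3(BJ)/def2-SVP, in electronic energy in the gas phase, raises the barrier, counted from the reactant at its lowest located minimum, by 2.6 kcal/mol.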